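The bromothiophene, the sulfonamide and its chain out to the methylpiperidine ring come through this step untouched, stereocentre included. The sulfonamide nitrogen carries a methyl group, and the chain runs from there through the stereocentre, with its own methyl group, on to the piperidine nitrogen. The action sits on the alkyl arm that joins the thiophene to the metal, on the ring carbon next to the one bearing bromine.

`[Pd:3]([CH2:6][CH2:4]c1cc(sc1Br)S(=O)(N(C)[C@H](C)CCN1CCC(CC1)C)=O)(<-[P:2](C(C)(C)C)(C)C(C)(C)C)[Br:5]>>[PdH:3]<-1(<-[CH:4](c2cc(S(=O)(=O)N(C)[C@H](C)CCN3CCC(C)CC3)sc2Br)=[CH2:6]1)(<-[P:2](C(C)(C)C)(C(C)(C)C)C)[Br:5]`

As drawn, the step is a beta-hydride elimination at palladium. The ligands of Pd3 at the start include di-tert-butylmethylphosphine and bromide. Behind structures and energies stands OrbMol v2, which is a neural network potential.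

Pd3 holds the arm through its end carbon C6, and C4, the next carbon along, carries H4 and the thiophene. As drawn, Pd3-H4 forms, and C4-H4 breaks; C4 joins Pd3 as part of the bound alkene.

Does H4 sit apart from the metal before the step begins? Though it is not drawn, at the start H4 and C4 are already held by Pd3, an agostic contact. How are the groups arranged around Pd3? On Pd3, C6 lies opposite P2 at the start and the former H4 opposite Br5 at the end; rearranged forms were not examined.

How far has the hydrogen travelled at the transition state? C4-H4 passes from 1.20 Å at the start to 1.62 Å in the transition state. At the saddle point Pd3-H4 is 1.57 Å, at the end 1.53 Å. Pd3-C4 goes from 2.31 Å at the start to 2.26 Å in the transition structure. Along the arm, C6-C4 is 1.48 Å at the start, 1.40 Å in the transition state and 1.36 Å at the end. At the saddle point Pd3-C6 stands at 2.13 Å; it is 2.01 Å at the start and 2.31 Å at the end. Now the remaining ligands. Pd3-P2 is 2.39 Å at the start, 2.33 Å at the saddle point and 2.27 Å at the end. Pd3-Br5 is 2.50 Å in the transition state, against 2.44 Å at the start and 2.55 Å at the end. The angle C6-Pd3-Br5 reads 90° at the saddle point, against 92° at the start and 81° at the end.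

What does the step cost? OrbMol v2 aims to copy ωB97M-V/def2-TZVPD, and a small network trained at that level on like steps corrected its electronic energies. Here are the energies. The measure is gas-phase electronic energy, from the starting form, where nothing else is named. This step has a 1.6 kcal/mol barrier in electronic energy. A single starting conformer lies behind the barrier. The second minimum sits 2.9 kcal/mol below the first in electronic energy. Thermal terms come from the potential without the correction. With those terms added, this step carries an activation barrier of 1.2 kcal/mol in free energy (298 K, one atmosphere, Grimme's treatment of low modes). The free energy of the step at 298 K comes to -3.0 kcal/mol. The electronic energies include no zero-point energy, while a hydrogen moves in this step. In one direction, forward or back, the barrier lies near the method's error.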